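Which bonds break in the step `CCC(C)(C)[C@@:5]1([Cl:7])[N:9]=[N:6]1>>CCC(C)(C)[C:5][Cl:7].[N:9]#[N:6]`, and which molecules stand on each side of it?

C5 bears Cl7 and a tertiary alkyl group, whose attachment carbon carries two methyl groups and an ethyl group, while N9 and N6 carry no substituent. As drawn, from left to right, this step is a loss of dinitrogen from a diazirine to a carbene. The left side is the single molecule `CCC(C)(C)[C:5]1([Cl:7])[N:9]=[N:6]1`, a three-membered ring of C5, N9 and N6 with a double bond between the two nitrogens. The right side holds two molecules: the carbene `CCC(C)(C)[C:5][Cl:7]` and dinitrogen `[N:9]#[N:6]`, which consists of N9 and N6 alone. The bonds C5-N9 and C5-N6 break, and the ring is gone on the right side. N9-N6 rises to a triple bond. No bond forms between atoms that stand apart on the left side. C5 has four bonds on the left side and two on the right.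

A single level serves throughout, B3LYP-D3(BJ)/def2-SVP in the gas phase, for geometries and harmonic frequencies too; throughout this class one molecule becomes two; both reaction energies are differences between the separate, relaxed molecules of the two sides, product side less reactant side. In electronic energy the reaction energy is 17.0 kcal/mol, with zero-point energy 13.1 kcal/mol: this step's correction comes to -3.9 kcal/mol. The correction is a change in zero-point energy, the energy that every vibration keeps even at absolute zero: where one molecule splits, some of its vibrations turn into translation and rotation of the two parts, which takes from the product side's zero-point energy. Leaving the class aside and counting all 8,144 computed steps in which one molecule becomes two, none larger than 24 non-hydrogen atoms, -3.8 kcal/mol is the median correction, and from -5.0 kcal/mol to -2.4 kcal/mol lie four in five; where no class is known, take 3.8 kcal/mol off the electronic reaction energy and keep a margin of 1.4 kcal/mol. Set apart as this class, 107 counted steps show a median correction of -4.1 kcal/mol, with -4.4 kcal/mol to -3.2 kcal/mol for four in five; this step lies inside that range. On a further step of the class the estimate of the reaction energy with zero-point energy is its electronic reaction energy less 4.1 kcal/mol, give or take 0.9 kcal/mol, that range's farthest reach from its median; a margin here is on the correction alone, not on the reaction energy's own accuracy. On this step the coarser rule gives 13.2 kcal/mol against 13.1 kcal/mol computed: 0.1 kcal/mol apart, inside the coarser rule's margin of 1.4 kcal/mol. With the class known, 17.0 kcal/mol less 4.1 kcal/mol comes to 12.9 kcal/mol, which leaves 0.2 kcal/mol to the computed 13.1 kcal/mol, inside the class's margin of 0.9 kcal/mol; here the coarser rule comes nearer. On the same geometries the more reliable ωB97M-V/def2-TZVP gives this step an electronic reaction energy of +10.7 kcal/mol.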